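`O[C:1]1=[CH:7]C[C:3](O)=[CH:8]N1`

Two bonds have to be made in this step, C1-C8 and C3-C7, and no bond of the skeleton is given up entirely. The reactant `O[C:1]1=[CH:7]C[C:3](O)=[CH:8]N1` is a six-membered ring that holds one nitrogen, one methylene group and two ring double bonds, each of which carries a hydroxyl group at one end. C1 bears a hydroxyl group and is joined to the nitrogen and to C7. C3 bears the other hydroxyl group and is joined to the methylene carbon and to C8. In the product `O[C@:1]12N[C@H:8]1[C@@:3]1(O)C[C@@H:7]21` the new bond C1-C8 closes a three-membered ring through the nitrogen, and the new bond C3-C7 closes a three-membered ring through the methylene carbon. In the same step C1-C7 drops to a single bond, and C3-C8 drops to a single bond as well. At the saddle point the reacting atoms C1, C7, C3 and C8 form a ring of four atoms.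

The saddle point and the minima on both sides of it were optimised at B3LYP-D3(BJ)/def2-SVP, and every other level treated below is a single point on those geometries. Two things remain open once the structures have been read. How high is the barrier of this double ring closure, and what does the product cost against the reactant? And how far do the answers depend on the level that is named with them?

As to conventions, energies are given in electronic energy at B3LYP-D3(BJ)/def2-SVP in the gas phase, unless something else is named, and a barrier is counted from the minimum at the reactant end of the path. For the geometry's own level the calculation finds a 98.5 kcal/mol barrier in electronic energy above the minimum at the reactant end of the path at B3LYP-D3(BJ)/def2-SVP in the gas phase. The product end of the path enters with a 74.7 kcal/mol reaction energy in electronic energy between the minima at the two ends of the path at B3LYP-D3(BJ)/def2-SVP in the gas phase.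

What do single points on the same geometries give for this double ring closure? The first set yields a 98.7 kcal/mol barrier in electronic energy above the minimum at the reactant end of the path at B3LYP/def2-SVP//B3LYP-D3(BJ)/def2-SVP in the gas phase. Beside it stands a 73.9 kcal/mol reaction energy in electronic energy between the minima at the two ends of the path at B3LYP/def2-SVP//B3LYP-D3(BJ)/def2-SVP in the gas phase. Set against the geometry's own level, in electronic energy in the gas phase, the change from B3LYP-D3(BJ)/def2-SVP to B3LYP/def2-SVP//B3LYP-D3(BJ)/def2-SVP moves the barrier, counted from the minimum at the reactant end of the path, by 0.2 kcal/mol, which counts as about the same.

One set of single points remains. Here the computed values are a 93.0 kcal/mol barrier in electronic energy above the minimum at the reactant end of the path at ωB97M-V/def2-TZVP//B3LYP-D3(BJ)/def2-SVP in the gas phase and a 66.7 kcal/mol reaction energy in electronic energy between the minima at the two ends of the path at ωB97M-V/def2-TZVP//B3LYP-D3(BJ)/def2-SVP in the gas phase. For this one saddle point, in electronic energy in the gas phase, the change from B3LYP-D3(BJ)/def2-SVP to ωB97M-V/def2-TZVP//B3LYP-D3(BJ)/def2-SVP lowers the barrier, counted from the minimum at the reactant end of the path, by 5.5 kcal/mol.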